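Question: what is "the barrier" of the step below, and which numbers can be quoted for one and the same saddle point?

In `c1ccc([N-:6][N+:7]#[CH:9])cc1` the phenyl ring sits on N6, which bears the formal negative charge; the neighbouring N7 bears the formal positive charge and is triple-bonded to C9, a terminal carbon with one hydrogen. In `C[Se][CH:2]=[CH2:4]` the methylseleno group sits on C2, and C4 is the methylene end of the double bond. The reaction as drawn is `c1ccc([N-:6][N+:7]#[CH:9])cc1.C[Se][CH:2]=[CH2:4]>>C[Se][C@H:2]1[CH:9]=[N:7][N:6](c2ccccc2)[CH2:4]1`. The step drawn here, read from left to right, is a 1,3-dipolar cycloaddition of a nitrile imine to an alkene. Two bonds form, C9-C2 and N6-C4, and these close a ring of five atoms: C2, C4, N6, N7 and C9. C2-C4 drops to a single bond, and N7-C9 drops from a triple to a double bond. The product carries the phenyl ring on N6 and the methylseleno group on C2.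

How high does the saddle point of this step lie? To which kind of energy does that height belong? From which zero is it counted?

Take the plain convention as the reference: unless something else is named, an energy here is an electronic energy at ωB97M-V/def2-TZVP on geometries from B3LYP-D3(BJ)/def2-SVP in the gas phase and a barrier is counted from the separated molecules. On that convention the step has a barrier of 7.8 kcal/mol above the separated molecules, in electronic energy at ωB97M-V/def2-TZVP//B3LYP-D3(BJ)/def2-SVP in the gas phase.

Zero-point energy is the first correction in the series, and with it the step has a barrier of 8.7 kcal/mol above the separated molecules, in electronic energy with zero-point energy at ωB97M-V/def2-TZVP//B3LYP-D3(BJ)/def2-SVP in the gas phase. Enthalpy is the next kind of energy, and here the step has a barrier of 8.4 kcal/mol above the separated molecules, in enthalpy at ωB97M-V/def2-TZVP//B3LYP-D3(BJ)/def2-SVP in the gas phase. The free energy of activation is the difference in Gibbs free energy between the transition state and its starting point, the quantity that enters the rate constant of transition-state theory. For this step the calculation finds a barrier of 21.0 kcal/mol above the separated molecules, in free energy (harmonic, 1 atm) at ωB97M-V/def2-TZVP//B3LYP-D3(BJ)/def2-SVP in the gas phase. The barrier, counted from the separated molecules, rises by 13.2 kcal/mol when free energy (harmonic, 1 atm) takes the place of electronic energy at B3LYP-D3(BJ)/def2-SVP in the gas phase. The treatment of low modes is the next setting, and it gives a barrier of 22.2 kcal/mol above the separated molecules, in free energy (low modes after Grimme, 1 atm) at ωB97M-V/def2-TZVP//B3LYP-D3(BJ)/def2-SVP in the gas phase. The standard state comes at the end of the series, with a barrier of 19.1 kcal/mol above the separated molecules, in free energy (harmonic, 1 M) at ωB97M-V/def2-TZVP//B3LYP-D3(BJ)/def2-SVP in the gas phase for the harmonic treatment. The low-mode treatment on that standard state gives a barrier of 20.3 kcal/mol above the separated molecules, in free energy (low modes after Grimme, 1 M) at ωB97M-V/def2-TZVP//B3LYP-D3(BJ)/def2-SVP in the gas phase.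

From where is the barrier counted? Every number so far starts from the separated molecules. The minimum at the reactant end of the path is a starting point of its own, and from it the step has a barrier of 13.9 kcal/mol above the complex of the two partners, in electronic energy at ωB97M-V/def2-TZVP//B3LYP-D3(BJ)/def2-SVP in the gas phase. The free-energy count from that same complex is a barrier of 16.1 kcal/mol above the complex of the two partners, in free energy (harmonic, 1 atm) at ωB97M-V/def2-TZVP//B3LYP-D3(BJ)/def2-SVP in the gas phase. Counted from the complex of the two partners the barrier in electronic energy at B3LYP-D3(BJ)/def2-SVP in the gas phase is 7.5 kcal/mol higher than counted from the separated molecules. The depth of the complex is no sharp number here: in a double-zeta basis close partners borrow each other's basis functions, and that lowers both the complex and the transition state by a few kcal/mol against the separated molecules.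

Where does the step lead? The path has a reaction energy of -63.8 kcal/mol between the minima at the two ends of the path, in electronic energy at ωB97M-V/def2-TZVP//B3LYP-D3(BJ)/def2-SVP in the gas phase. The step shows a reaction energy of -58.7 kcal/mol between the minima at the two ends of the path, in electronic energy at B3LYP-D3(BJ)/def2-SVP in the gas phase.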